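As someone who makes molecules, I read the drawing first. At the reactant end of the path stands `C[C:3]#[N+:1][CH-:10]/[CH:4]=[C:9](\[CH3:2])c1cccc(Cl)c1`, neutral overall but carrying two formal charges. Walk along the chain from the left. A methyl group sits on C3, and C3 is joined to N1 by a triple bond. N1 carries the formal positive charge. N1 is bonded to C10, which carries the formal negative charge. C10 is bonded to C4, and C4 is joined to C9 by a double bond. C9 holds a benzene ring with one chlorine on it and also the methyl carbon C2, and H2 is one of the three hydrogens on C2. Counting from C2 through C9, C4, C10 and N1 to C3 gives six atoms, and H2 has to get from one end of that chain to the other.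

The step as drawn is `C[C:3]#[N+:1][CH-:10]/[CH:4]=[C:9](/c1cccc(Cl)c1)[CH3:2]>>C/[CH:3]=[N:1]/[CH:10]=[CH:4]\[C:9](c1cccc(Cl)c1)=[CH2:2]`. As drawn, from left to right, this step is a [1,6] shift of hydrogen from a methyl group, cis to the dipole on the far carbon of the vinyl group, to the nitrile carbon of a C-vinyl nitrile ylide, giving a 2-azatriene.

In the drawing one bond forms and one breaks: H2-C3 forms and H2-C2 breaks. Along the chain, C2-C9 rises to a double bond, C4-C10 rises to a double bond, and C9-C4 drops to a single bond. In the drawn product the formal charges on N1 and C10 are gone, N1 is joined to C3 by a double bond, and C3 carries the former H2 and its methyl group. C9 keeps its ring.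

Now for the numbers. Energies are given in electronic energy at B3LYP-D3(BJ)/def2-SVP in the gas phase and a barrier is counted from the minimum at the reactant end of the path, unless something else is named. Bond orders are Wiberg bond orders in the IAO basis. Along the path the bonds change in one stage.

To follow the hydrogen, watch H2 with C3 on one side and C2 on the other: once 2% of the stretch of the path in which the bonds change lies behind, the electronic energy at B3LYP-D3(BJ)/def2-SVP in the gas phase has come to 4.2 kcal/mol above the minimum at the reactant end of the path; H2-C3 measures 2.15 Å (bond order 0.05), H2-C2 measures 1.11 Å (0.90).

Where does the transition state lie? The transition state comes at 64% of the stretch of the path in which the bonds change. Look again at H2, C3 and C2 at that point: once 64% of the stretch of the path in which the bonds change lies behind, the electronic energy at B3LYP-D3(BJ)/def2-SVP in the gas phase has come to 10.3 kcal/mol above the minimum at the reactant end of the path; H2-C3 measures 1.44 Å (bond order 0.38), H2-C2 measures 1.29 Å (0.55).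

Is that transition state early, central or late? At the transition state the two forming and breaking bonds stand, on average, at 42% of their change in bond order; under 40% counts as early and over 60% as late, so it is central; the per cent of the stretch measures something else, the place on the way.

How high is the barrier for carrying H2 from C2 to C3? The calculation finds a barrier that comes to 10.3 kcal/mol above the minimum at the reactant end of the path, in electronic energy at B3LYP-D3(BJ)/def2-SVP in the gas phase. Beside it stands a barrier that comes to 12.0 kcal/mol above the minimum at the reactant end of the path, in electronic energy at ωB97M-V/def2-TZVP//B3LYP-D3(BJ)/def2-SVP in the gas phase.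

From the point at 64% of the stretch of the path in which the bonds change, the energy has 27.1 kcal/mol yet to fall to the minimum at the product end of the path. For the whole step, the calculation gives a reaction energy that comes to -16.8 kcal/mol between the minima at the two ends of the path, in electronic energy at B3LYP-D3(BJ)/def2-SVP in the gas phase. On the same geometries the more reliable ωB97M-V/def2-TZVP gives this step a reaction energy of -24.4 kcal/mol.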